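Start at the reactant end of the path, with nothing but the drawing in front of you. Here is the step, with labels on the reacting atoms: `Fc1c(F)c(F)c([C:5]#[N+:4][CH2-:6])c(F)c1F.CN(C)[C:8]#[N:7]>>CN(C)[C:8]1=[N:7][CH2:6][N:4]=[C:5]1c1c(F)c(F)c(F)c(F)c1F`.

Take the left-hand molecule first, `[CH2-:6][N+:4]#[C:5]c1c(F)c(F)c(F)c(F)c1F`. What do you see? A chain of three atoms, C5, N4 and C6. C5 carries the ring with its five fluorine atoms and is joined to N4 by a triple bond. N4 bears the positive formal charge and is joined by a single bond to C6, a methylene end with the negative formal charge. Now the right-hand molecule, `CN(C)[C:8]#[N:7]`. Here C8 carries the dimethylamino group and is joined to N7 by a triple bond, and N7 stands at the end of the chain with nothing else on it.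

As drawn, from left to right, this step is a 1,3-dipolar cycloaddition of a nitrile ylide to a cyano group.

What has to happen, then? Compare the two sides of the drawing atom by atom. Two bonds form, C5-C8 and C6-N7. C8-N7 and C5-N4 are each drawn triple on the left and double on the right. C6 now stands as a methylene group between N4 and N7, and both formal charges are gone. The product as drawn holds a ring of five atoms. The dimethylamino group stays on C8, and the fluorinated ring stays on C5.

You can read all of that off the structures. Three things stay open: where the transition state lies on the path, how high it stands, and whether it is early or late. Keep those in mind, and first fix the ground for the numbers to come. The setting, unless another is named: electronic energy, B3LYP-D3(BJ)/def2-SVP, the gas phase, with a barrier measured from the complex of the two partners. The bond orders are of Wiberg's kind, in the IAO basis and the charges are IAO charges.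

Where, then, does the transition state lie? The transition state lies at 31% of the stretch of the path in which the bonds change. At that place, look at the gap between C5 and C8 and the gap between C6 and N7. 31% into the stretch of the path in which the bonds change, the electronic energy at B3LYP-D3(BJ)/def2-SVP in the gas phase stands at 16.4 kcal/mol above the complex of the two partners; C5-C8 is 2.44 Å long (bond order 0.21), C6-N7 is 2.24 Å long (0.23).

How high is the barrier? The calculation finds a barrier of 16.4 kcal/mol above the complex of the two partners, in electronic energy at B3LYP-D3(BJ)/def2-SVP in the gas phase. Beside it stands a barrier of 15.7 kcal/mol above the complex of the two partners, in electronic energy at ωB97M-V/def2-TZVP//B3LYP-D3(BJ)/def2-SVP in the gas phase.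

Is this an early transition state or a late one? At the transition state the two forming bonds stand, on average, at 22% of their change in bond order; under 40% counts as early and over 60% as late, so it is early; the per cent of the stretch measures something else, the place on the way. The path has a single stage.

Now stay with the same atoms, C5 with C8 and C6 with N7, and move on along the path. 77% into the stretch of the path in which the bonds change, the electronic energy at B3LYP-D3(BJ)/def2-SVP in the gas phase stands at 21.8 kcal/mol below the complex of the two partners; C5-C8 is 1.95 Å long (bond order 0.72), C6-N7 is 1.52 Å long (0.96). The path goes on beyond the point at 77% of that stretch: the energy there is still 34.0 kcal/mol above the minimum at the product end of the path. For the whole step the calculation gives a reaction energy that comes to -55.8 kcal/mol between the minima at the two ends of the path, in electronic energy at B3LYP-D3(BJ)/def2-SVP in the gas phase.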